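A forecaster had the structures and the list of changing bonds in hand, and no number of the calculation was in view. The reaction as drawn is `c1(S(=O)(C)=O)ccc(cc1)C(=O)/C=C/c1c[cH:6][cH:3][c:7]2OCOc12.[CH3:8]>>[CH3:8][C@H:3]1[CH:6]C=C(/C=C/C(c2ccc(S(C)(=O)=O)cc2)=O)C2=[C:7]1OCO2`. What happens here is an attack of a small carbon radical on a carbon of a six-membered aromatic ring. C3 is a ring carbon bearing a hydrogen, and C8 is the carbon of the methyl radical. C3-C8 forms, and no bond breaks. C6-C3 and C3-C7 each drop to a single bond, and the product is drawn with its unpaired electron on C6.

The forecaster reasoned that the new sigma bond would repay part of what the ring would give up. The forecaster judged C3 to lie para to the ring carbon carrying the vinyl ketone chain. The forecaster reasoned that the unpaired spin of the adduct would spread over C6, C7 and that para carbon. It expected the spin to extend into the alkene and the carbonyl, and it thought the aryl sulfone would activate them further. The forecaster assumed that the ring oxygen on C7 would add some electron density and help stabilise spin at C7. The forecaster reasoned that this delocalisation should lower the barrier relative to plain benzene. It expected part of that stabilisation to go unfelt at the transition state, which it pictured as only partly delocalised. The forecaster argued that this exothermic addition should have an early transition state with a long forming bond. It reasoned that the greater exothermicity here would lengthen C3-C8 slightly further.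

The zero is the separated molecules, with gas-phase electronic energy. The origin of both geometries and energies is OrbMol v2 (a neural network potential).

The computation shows a 6.9 kcal/mol barrier. The blind guess of 6.5 kcal/mol for the barrier lay 0.4 kcal/mol too low. For the whole step the balance is a reaction energy of -24.1 kcal/mol between the separate, relaxed molecules of both sides. The path started from a single starting conformer.

The ring bonds on either side of C3 come next. The bond to C6 shows C6-C3 of length 1.40 Å at the path's start, a C6-C3 distance of 1.42 Å in the transition structure and a C6-C3 distance of 1.51 Å at the product end of the path. The bond to C7 has C3-C7 measuring 1.37 Å at the path's start, a C3-C7 distance of 1.39 Å at the transition state and a C3-C7 distance of 1.48 Å at the end of the path. For the new bond the optimised structures give a C3-C8 separation of 1.54 Å at the path's end and a C3-C8 distance of 2.23 Å at the saddle point. The forecast of 2.28 Å for C3-C8 proved 0.05 Å too long. The potential aims to copy ωB97M-V with def2-TZVPD. A fit to DFT on related steps raised the energy of the separated reactants by four tenths of a kcal/mol.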